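`C[C:8](=[O:1])/[CH:5]=[CH:4]/Cl.C[CH:6]=[CH2:2]`

The forecaster pictured the carbonyl oxygen O1 and the chlorine-bearing carbon C4 as the two ends of a four-atom unit in this step: `C[C:8](=[O:1])/[CH:5]=[CH:4]/Cl.C[CH:6]=[CH2:2]>>C[C:8]1=[CH:5][C@@H:4](Cl)[C@H:6](C)[CH2:2][O:1]1`.

The step drawn here, read from left to right, is a hetero-Diels-Alder reaction of a heterodiene with an alkene.

Partner A is `C[C:8](=[O:1])/[CH:5]=[CH:4]/Cl`, which bears O1, C4, C5 and C8, and partner B is `[CH2:2]=[CH:6]C`, which bears C2 and C6.

Anyone who makes molecules can read the drawing at once. Partner A carries a methyl group on C8 and a chlorine on C4, and partner B carries a methyl group on C6 and a methylene end at C2. Two bonds form, C4-C6 and O1-C2. C8-O1 drops to a single bond, as do C4-C5 and C6-C2, and C5-C8 rises to a double bond. The ring that closes holds O1, C2, C6, C4, C5 and C8, six atoms in all.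

The forecaster reasoned that charge would run from partner B into partner A. It thought that the C4-C6 bond would carry that charge transfer and most of the orbital overlap. The forecaster expected the two new bonds to differ in character. It pictured C4-C6 as the tighter contact, but O1-C2 should stay open for longer, with the oxygen coming in more loosely. The forecaster judged partner B a poor partner, since its methyl group should raise its donor orbital only slightly. It reasoned that the chlorine on C4 would pull on electrons by induction. The forecaster concluded that such a pair with no catalyst should have to pay for it in the barrier. The forecaster weighed what the ring would gain on reaching the product. It concluded that the transition state should stand midway between the two ends of the path.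

Now to the calculation. Here the level is ωB97M-V/def2-TZVP//B3LYP-D3(BJ)/def2-SVP in the gas phase, energies are told in electronic energy and a barrier is measured from the separated molecules, save where something else is named. This step's numbers are for its exo transition state. The saddle point carries a single imaginary frequency of 545i cm-1, and the path runs in one stage.

The new carbon-carbon bond is the natural place to start, and the optimised structure has C4-C6 at 2.11 Å at the transition state. The forecast of 2.05 Å for C4-C6 was 0.06 Å too short, which counts as a hit. The closed ring gives the yardstick, C4-C6 at 1.53 Å at the product end of the path.

On the oxygen side, the same saddle point has O1-C2 at 2.03 Å at the transition state. The forecast of 2.50 Å for O1-C2 was 0.47 Å too long. The yardstick for this bond is O1-C2 at 1.42 Å at the product end of the path.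

How far have the bonds come? Charges are IAO charges and bond orders are Wiberg bond orders in the IAO basis, at B3LYP-D3(BJ)/def2-SVP. The two new bonds show C4-C6 with a bond order of 0.43 at the transition state and O1-C2 with a bond order of 0.37. In the old framework of partner A, the calculation has C4-C5 with a bond order of 1.39 and C8-O1 with a bond order of 1.44. The double bond of partner B stands as C6-C2 with a bond order of 1.44, and the bond that ends up double in the ring as C5-C8 with a bond order of 1.36. C4-C6 stands at 44% of its change in bond order, and O1-C2 stands at 39% of its change in bond order. The two forming bonds have made 41% of their change in bond order on average. The blind forecast that the transition state would be central holds: this is a central transition state.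

The motion over the saddle point involves both new bonds: C4-C6 makes up 60% of the stretching of the two forming bonds in the imaginary mode, while O1-C2 makes up 40% of the stretching of the two forming bonds in the imaginary mode.

Charge moves between the two molecules as well. Between the partners, partner B has given up 0.17 e of charge at the transition state, and partner A has taken up 0.17 e of charge at the transition state. At the methylene end of partner B the calculation sets C2 with a charge of -0.30 e at the reactant end of the path beside C2 with a charge of -0.15 e at the transition state. Its neighbour has C6 with a charge of -0.11 e at the reactant end of the path beside C6 with a charge of -0.14 e at the transition state.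

The orbitals of the two partners come next. Partner A brings the HOMO of partner A at -7.1 eV at B3LYP-D3(BJ)/def2-SVP and the LUMO of partner A at -1.9 eV at B3LYP-D3(BJ)/def2-SVP. Partner B brings the HOMO of partner B at -7.0 eV at B3LYP-D3(BJ)/def2-SVP and the LUMO of partner B at 0.4 eV at B3LYP-D3(BJ)/def2-SVP. Paired across, the gap from the HOMO of partner B to the LUMO of partner A at B3LYP-D3(BJ)/def2-SVP, 5.1 eV, is smaller than the gap from the HOMO of partner A to the LUMO of partner B at B3LYP-D3(BJ)/def2-SVP, 7.5 eV.

Then the energy, which is what decides whether a reaction is worth trying. The step as a whole comes with a reaction energy of -31.9 kcal/mol in electronic energy between the separate, relaxed molecules of the two sides at ωB97M-V/def2-TZVP//B3LYP-D3(BJ)/def2-SVP in the gas phase.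

Getting the molecules into shape has its price. Partner A asks for 19.0 kcal/mol of electronic energy to distort partner A into its transition-state shape at B3LYP-D3(BJ)/def2-SVP in the gas phase. Partner B asks for 11.7 kcal/mol of electronic energy to distort partner B into its transition-state shape at B3LYP-D3(BJ)/def2-SVP in the gas phase. Set against those two costs stands an electronic interaction energy of -9.6 kcal/mol between the two distorted partners at the transition state at B3LYP-D3(BJ)/def2-SVP in the gas phase. The 19.0 kcal/mol of electronic energy to distort partner A, the 11.7 kcal/mol of electronic energy to distort partner B and the electronic interaction energy of -9.6 kcal/mol between them add up to the barrier of 21.1 kcal/mol in electronic energy above the separated molecules at B3LYP-D3(BJ)/def2-SVP in the gas phase.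

The other figure for the climb is a barrier that comes to 28.4 kcal/mol in electronic energy above the separated molecules at ωB97M-V/def2-TZVP//B3LYP-D3(BJ)/def2-SVP in the gas phase. The blind forecast of 31.0 kcal/mol for the barrier in electronic energy above the separated molecules at ωB97M-V/def2-TZVP//B3LYP-D3(BJ)/def2-SVP in the gas phase was 2.6 kcal/mol too high.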